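Question: how high is the barrier for the rearrangement of `[CH2:9]=[CH:1][CH2:6][O:4][C:5](=[CH2:2])CC` to `C=CCCC(=O)CC`, and by how much does the number differ among the levels applied to it?

One bond has to be made and one has to be broken: C2-C9 forms between the two terminal methylene carbons, and O4-C6 breaks. The remaining four bonds of the reacting chain change their order as drawn. C5-O4 rises to a double bond and becomes the carbonyl group of the product, and C6-C1 rises to a double bond. C2-C5 drops to a single bond, and C1-C9 drops to a single bond. With labels the whole step is written `CC[C:5]([O:4][CH2:6][CH:1]=[CH2:9])=[CH2:2]>>CC[C:5](=[O:4])[CH2:2][CH2:9][CH:1]=[CH2:6]`. C2, C5, O4, C6, C1 and C9 are joined one to the next in the reactant, so making C2-C9 closes them into a cycle. At the saddle point the reacting atoms form a ring of six atoms, in the boat shape. The saddle point and the minima on both sides were optimised at B3LYP-D3(BJ)/def2-SVP in the gas phase; each further level is a single point on those structures.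

What does the passage through this ring cost, and what energy separates the ketone from the ether? On conventions, energies are given in electronic energy at B3LYP-D3(BJ)/def2-SVP in the gas phase, unless something else is named, and a barrier is counted from the reactant at its lowest located minimum. For the barrier, with the saddle point and the minima on both sides kept as optimised at B3LYP-D3(BJ)/def2-SVP, the barrier in electronic energy above the reactant at its lowest located minimum in the gas phase comes to 31.2 kcal/mol at B3LYP-D3(BJ)/def2-SVP, 29.5 kcal/mol at B3LYP-D3(BJ)/def2-TZVP and 37.4 kcal/mol at M06-2X/6-31G(d).

The balance between the two sides is treated in the same order of levels. The geometry's own level yields a reaction energy in electronic energy between the separate, relaxed molecules of the two sides at B3LYP-D3(BJ)/def2-SVP in the gas phase that comes to -20.1 kcal/mol. Next comes a reaction energy in electronic energy between the separate, relaxed molecules of the two sides at B3LYP-D3(BJ)/def2-TZVP//B3LYP-D3(BJ)/def2-SVP in the gas phase that comes to -19.7 kcal/mol. The third level has a reaction energy in electronic energy between the separate, relaxed molecules of the two sides at M06-2X/6-31G(d)//B3LYP-D3(BJ)/def2-SVP in the gas phase that comes to -19.8 kcal/mol.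

What remains is the shift of the barrier at each further level. For the second level, set against B3LYP-D3(BJ)/def2-SVP, B3LYP-D3(BJ)/def2-TZVP//B3LYP-D3(BJ)/def2-SVP lowers the barrier, counted from the reactant at its lowest located minimum, by 1.7 kcal/mol, both in electronic energy in the gas phase. For the third, set against B3LYP-D3(BJ)/def2-SVP, M06-2X/6-31G(d)//B3LYP-D3(BJ)/def2-SVP raises the barrier, counted from the reactant at its lowest located minimum, by 6.2 kcal/mol, both in electronic energy in the gas phase.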